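How close can anyone get to this step's transition state from the structures alone?

Let us begin with what the forecaster could see: the structures, the bonds that change, the level and the medium. It saw no number of the calculation, so it had no energy, no length and no bond order to work with. Here is the step: `C[B:2](C)[C@H:4]1[CH:7]=[CH:3][CH:9]=[C:6]1c1cccc(Cl)c1>>C[B:2](C)[C@@H:7]1[CH:4]=[C:6](c2cccc(Cl)c2)[CH:9]=[CH:3]1`

The step drawn here, read from left to right, is a [1,5]-sigmatropic shift of a boryl group around a cyclopentadiene ring.

Now read the drawing slowly with me. The reactant has a five-membered carbon ring. On the left of the arrow, B2 carries two methyl groups and sits on C4, the saturated ring carbon. The aryl ring with its chlorine stands on C6, a neighbour of C4, and C7 is the other neighbour of C4. On the right of the arrow, B2 sits on C7. B2-C7 forms and B2-C4 breaks in the same step. C4-C6 and C3-C9 rise to double bonds, while C7-C3 and C9-C6 drop to single bonds.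

From these structures the forecaster reasoned that the empty p orbital on boron would reach C7 while B2-C4 would still be largely intact. It pictured a bridged arrangement with boron bonded partially to both carbons. It argued that bonding would never be lost, only redistributed, so the barrier should be low. The forecaster expected an essentially symmetric transition state from a concerted shift. It expected B2-C4 and B2-C7 to be nearly equal in length and each to be stretched beyond a normal single bond. The forecaster concluded that the transition state would be central.

Now the calculation. Unless something else is named, an energy here is an electronic energy at PBE0-D3(BJ)/def2-TZVP on geometries from B3LYP-D3(BJ)/def2-SVP in the gas phase, and a barrier is counted from the minimum at the reactant end of the path. Start with the medium. Going from the gas phase to the SMD (solvation model based on density) continuum model of acetonitrile at B3LYP-D3(BJ)/def2-SVP, in electronic energy, moves the barrier, counted from the reactant at its lowest located minimum, by 0.2 kcal/mol, which counts as about the same. Going from the gas phase to the SMD (solvation model based on density) continuum model of toluene at B3LYP-D3(BJ)/def2-SVP, in electronic energy, moves the barrier, counted from the reactant at its lowest located minimum, by 0.0 kcal/mol, which counts as about the same.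

Next comes the height of the climb itself: the barrier in electronic energy above the minimum at the reactant end of the path in the gas phase, always with the saddle point and the minima on both sides as optimised at B3LYP-D3(BJ)/def2-SVP, comes to 4.9 kcal/mol at B3LYP-D3(BJ)/def2-SVP, 5.5 kcal/mol at B3LYP-D3(BJ)/def2-TZVP, 2.5 kcal/mol at M06-2X/6-31G(d), 4.8 kcal/mol at ωB97X-D/6-311+G(d,p) and 2.3 kcal/mol at PBE0-D3(BJ)/def2-TZVP. The blind forecast of 12.0 kcal/mol for the barrier in electronic energy above the minimum at the reactant end of the path at PBE0-D3(BJ)/def2-TZVP//B3LYP-D3(BJ)/def2-SVP in the gas phase came out 9.7 kcal/mol too high. Between the two ends of the path, the computed profile has a 1.8 kcal/mol reaction energy in electronic energy between the minima at the two ends of the path at PBE0-D3(BJ)/def2-TZVP//B3LYP-D3(BJ)/def2-SVP in the gas phase.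

You can now turn to the geometry, one bond at a time. The new bond is B2-C7, and the optimised structures have B2-C7 at 1.62 Å at the product end of the path and B2-C7 at 1.76 Å at the transition state. The forecast of 2.15 Å for B2-C7 came out 0.39 Å too long. The bond that breaks is B2-C4, with B2-C4 at 1.61 Å at the reactant end of the path and B2-C4 at 1.81 Å at the transition state. The forecast of 2.15 Å for B2-C4 came out 0.34 Å too long. Set the two side by side: B2-C7 at the transition state, 1.76 Å, is shorter than B2-C4, 1.81 Å.

Lengths are one view of the bonding, and electrons are another. For that view, charges are IAO charges and bond orders are Wiberg bond orders in the IAO basis, at B3LYP-D3(BJ)/def2-SVP. Around boron the calculation finds a bond order of 0.57 for B2-C7 at the transition state and a bond order of 0.50 for B2-C4. The first pair of ring bonds stands at a bond order of 1.28 for C4-C6 and a bond order of 1.50 for C3-C9. The second pair of ring bonds stands at a bond order of 1.25 for C7-C3 and a bond order of 1.35 for C9-C6.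

The charges are worth reading atom by atom. Boron carries 0.34 e on B2 at the reactant end of the path and 0.28 e on B2 at the transition state. The carbon that gives up boron has -0.24 e on C4 at the reactant end of the path and -0.19 e on C4 at the transition state. The carbon that takes it up has -0.14 e on C7 at the reactant end of the path and -0.20 e on C7 at the transition state.

That leaves your question about the look of the transition state. How far have the two bonds come? B2-C7 has made 61% of its change in bond order, and B2-C4 has made 52% of its change in bond order. The two forming and breaking bonds have made 57% of their change in bond order on average. The blind forecast that the transition state would be central holds: the saddle point is central.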